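`Clc1ccc([C:7]#[N+:5][S-:3])cc1.CC(C)(C)[C:1]#[CH:4]`

The structures place a para-chlorophenyl group on C7 of `Clc1ccc([C:7]#[N+:5][S-:3])cc1`, and a tert-butyl group on C1 and a hydrogen on C4 of `CC(C)(C)[C:1]#[CH:4]`; the product drawn is `CC(C)(C)[c:1]1[c:7](-c2ccc(Cl)cc2)[n:5][s:3][cH:4]1`. The step drawn here, read from left to right, is a 1,3-dipolar cycloaddition of a nitrile sulfide to an alkyne. In the first reactant, C7 is joined to N5 by a triple bond and N5 to S3 by a single bond, giving a chain of three atoms with a formal positive charge on N5 and a formal negative charge on S3. S3 is bonded to N5 alone, and C7 is bonded to N5 and to a carbon of the aryl group. In the second reactant, a triple bond joins C1 and C4, and the hydrogen on C4 makes this a terminal alkyne. Two bonds form. C7-C1 joins the carbon bearing the aryl group to the carbon bearing the tert-butyl group, placing these two groups on adjacent ring atoms, and S3-C4 joins the sulfur to the alkyne carbon bearing the hydrogen. The new ring closes on five atoms: C1, C7, N5, S3 and C4. C7-N5 and C1-C4, both triple as drawn in the reactants, each drop to a double bond when the ring of the product is written with localised bonds. Neither N5 nor S3 carries a formal charge in the product. Nothing was optimised in a solvent model: the gas-phase geometries are kept, and the energy in such a model is computed on them as they are; the zero of every barrier is the separated molecules; one level serves throughout, B3LYP-D3(BJ)/def2-SVP, and the energies are electronic. From the gas phase to a conductor-like polarizable continuum model of acetonitrile this step's barrier goes from 12.3 kcal/mol to 15.1 kcal/mol: the change of medium shifts the barrier by +2.8 kcal/mol. Taking the 413 counted steps of the class together, the barrier shifts by a median of +2.5 kcal/mol, in eight of ten steps by +1.9 kcal/mol to +3.8 kcal/mol; this step belongs to those counted and lies within that span. As for a further step of this class, add 2.5 kcal/mol to its barrier in the gas phase to estimate the one in the conductor-like model of acetonitrile, plus or minus 1.3 kcal/mol, the span's greatest distance from the median; the margin is on the shift alone, not on how true the continuum model is; with 1.3 kcal/mol of margin on 2.5 kcal/mol, eight cases of ten share the sign of the shift, while its size runs from +1.9 kcal/mol to +3.8 kcal/mol. Taking this step as the case, 12.3 kcal/mol plus 2.5 kcal/mol is 14.8 kcal/mol; computed in the conductor-like model of acetonitrile, the barrier is 15.1 kcal/mol, and that leaves 0.3 kcal/mol, inside the margin; the barrier in the gas phase, left as it is, lies 2.8 kcal/mol from the value computed in the conductor-like model of acetonitrile.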